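I begin with what the forecaster could see. It had the drawn reaction, `N[C:9](N)=[N:4][C:8](=O)[CH2:7]O>>N[C:9](N)([N:4]=[C:8]=O)[CH2:7]O`, along with the list of bonds that change. It had no number from the calculation. So I read the drawing the same way.

C7 is a methylene carbon with a hydroxyl group. On the left it is joined to C8, the carbonyl carbon. C8 is joined to N4, and N4 is double-bonded to C9. C9 carries two amino groups. On the right, C9 has four neighbours: both amino groups, C7 and N4. N4, C8 and the oxygen now make an isocyanate unit. That fixes the bond changes. C7-C9 forms and C7-C8 breaks. C8-N4 rises to a double bond, and C9-N4 drops to a single bond. I commit to that as the whole event.

Now the forecaster's reasoning. The forecaster pictured a tight four-membered ring with C7 bridging C8 and C9. It reasoned that an alkyl carbon should migrate poorly across so short a span. It thought that C7 would offer only weak help. The forecaster argued that the amino groups on C9 would work against the step. It expected them to delocalise into the imine and to leave C9 reluctant to accept a migrating carbon. It expected a barrier in the range of forbidden-type alkyl shifts through a tight four-centre geometry. The forecaster judged that the right-hand side should lie uphill of the left. It reasoned that trading a conjugated unit for an isocyanate and a tetrahedral carbon should cost energy. The forecaster concluded that the transition state would resemble the product and be late. It expected the forming C7-C9 bond to be somewhat shorter than the breaking C7-C8 bond. It guessed one length for each of these two bonds.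

Now I turn to the calculation, and the climb comes before anything else. Energies are given in electronic energy at ωB97M-V/def2-TZVP//B3LYP-D3(BJ)/def2-SVP in the gas phase, unless something else is named, and a barrier is counted from the minimum at the reactant end of the path. On the geometries optimised at B3LYP-D3(BJ)/def2-SVP, the saddle point's and those of the minima on both sides, the barrier in electronic energy above the minimum at the reactant end of the path in the gas phase comes to 65.9 kcal/mol at B3LYP-D3(BJ)/def2-SVP, 66.9 kcal/mol at M06-2X/def2-TZVP and 66.9 kcal/mol at ωB97M-V/def2-TZVP. The blind forecast of 50.0 kcal/mol for the barrier in electronic energy above the minimum at the reactant end of the path at ωB97M-V/def2-TZVP//B3LYP-D3(BJ)/def2-SVP in the gas phase lies 16.9 kcal/mol under the calculated value.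

Next I compare the two ends of the path. They are separated by a reaction energy in electronic energy between the minima at the two ends of the path at ωB97M-V/def2-TZVP//B3LYP-D3(BJ)/def2-SVP in the gas phase that comes to 3.3 kcal/mol.

Now the saddle point itself. It has a single imaginary frequency of 685i cm-1. Along the path the bonds change in one stage.

I take the forming bond next. Once complete, it shows a C7-C9 distance of 1.54 Å at the product end of the path. The optimised saddle has a C7-C9 distance of 2.19 Å at the transition state; the forecast of 2.05 Å for C7-C9 is 0.14 Å shorter than the calculated value and counts as a hit.

Then the breaking bond. It starts from a C7-C8 distance of 1.54 Å at the reactant end of the path. The optimised saddle stretches it to a C7-C8 distance of 2.16 Å at the transition state; the forecast of 2.15 Å for C7-C8 is 0.01 Å shorter than the calculated value and counts as a hit. C7-C9 at the transition state, 2.19 Å, and C7-C8, 2.16 Å, are about the same.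

What does the motion across the saddle look like? C7-C9 makes up 47% of the stretching of the two forming and breaking bonds in the imaginary mode, and C7-C8 makes up 53% of the stretching of the two forming and breaking bonds in the imaginary mode.

Lengths are settled, so I move to the electrons. Charges are IAO charges and bond orders are Wiberg bond orders in the IAO basis, at B3LYP-D3(BJ)/def2-SVP. The two bonds around the migrating carbon carry a C7-C9 bond order of 0.33 at the transition state and a C7-C8 bond order of 0.30. The two bonds at N4 carry a C8-N4 bond order of 1.61 and a C9-N4 bond order of 1.00.

The charges come in pairs. The migrating carbon has -0.10 e on C7 at the reactant end of the path and -0.26 e on C7 at the transition state. The carbon it leaves has 0.41 e on C8 at the reactant end of the path and 0.47 e on C8 at the transition state. The carbon it reaches has 0.38 e on C9 at the reactant end of the path and 0.41 e on C9 at the transition state.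

How far have the bonds come? C7-C9 has covered 34% of the way to its product bond order, and C7-C8 has covered 69% of the way to its product bond order. On average the two forming and breaking bonds stand at 52% of their change in bond order. On the position of the saddle along the path, the blind forecast that the transition state would be late does not hold: the transition state is central.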